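At the reactant end of the path, before any bond has started to change, there are two molecules, and the whole change as drawn is `COC(OC)[C:3](=[O:1])[CH:9]=[C:5]=[O:7].FC(F)(F)[CH:4]=[O:2]>>COC(OC)[C:3]1=[CH:9][C:5](=[O:7])[O:2][C@H:4](C(F)(F)F)[O:1]1`. The step drawn here, read from left to right, is a [4+2] cycloaddition of an alpha-oxoketene with a carbonyl compound to a 1,3-dioxin-4-one.

Start with the left-hand molecule and walk along its chain. C3 is a ketone carbon, holding O1 by a double bond. C3 is tied by a single bond to C9, and C9 carries one hydrogen. C9 is double-bonded to C5, and C5 is double-bonded to O7, which gives the ketene unit, with C5 at its centre. C5 carries no hydrogen and no other group. The remaining position on C3 holds a dimethoxymethyl group: a single carbon with one hydrogen and two methoxy groups on it.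

The right-hand molecule is trifluoroacetaldehyde. Its carbonyl carbon, C4, holds O2 by a double bond and carries one hydrogen and a trifluoromethyl group.

Now read across the arrow. Two bonds form between the molecules, and each joins an oxygen of one to a carbon of the other. O1-C4 forms, from the ketone oxygen to the aldehyde carbon. C5-O2 forms, from the aldehyde oxygen to the central ketene carbon. Nothing is lost outright as drawn; the rest is a reshuffling of double bonds. C3-C9 rises to a double bond. O1-C3 drops to a single bond. C9-C5 drops to a single bond. C4-O2 drops to a single bond as well. O7 gains no new partner and is drawn as a carbonyl oxygen on C5 in the product.

The product holds a six-membered ring. Going round it, the atoms run C3, C9, C5, O2, C4, O1 and back to C3. C3 keeps its dimethoxymethyl group and C9 keeps its hydrogen, with the ring double bond between them. C5 now sits between C9 and O2 and holds O7. C4 stands between the two ring oxygens, keeps its hydrogen and its trifluoromethyl group, and is drawn as a stereocentre.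

A bond's progress is the share made of its change in Wiberg bond order from end to end of the path; the energies, electronic, in the gas phase, at B3LYP-D3(BJ)/def2-SVP, count from the complex of the two partners. The step has a barrier of 5.5 kcal/mol and a reaction energy of -24.5 kcal/mol. At the saddle point O1-C4 measures 2.00 Å (bond order 0.28) and C5-O2 measures 2.12 Å (bond order 0.18). 23%: so far, on the mean, the two forming bonds have come at the saddle point; over 91 steps of the class, computed alike, the median is 24%, and the middle eight tenths run from 21% to 31%: this step lies inside that span. Halved at the median of their reaction energies, -23.1 kcal/mol, these steps show a median of 23% at the saddle points of the more downhill half and of 27% in the other half: in this class the bonds have come less far at the saddle points of the more downhill steps; this step is of the more downhill half. Over 116 classes computed alike the classes' saddle points lie at a median of 27% in the most downhill third of the classes, by their median reaction energies (-107.7 kcal/mol to -31.9 kcal/mol), of 40% in the middle third and of 51% in the third at the uphill end (-6.0 kcal/mol to +37.8 kcal/mol); this step's class, at -23.1 kcal/mol, stands in the middle third; for related steps textbooks know this direction, the more downhill the earlier the saddle point, as the Hammond postulate. Within 7 points of the median of this step's class: there lie eight of ten or more of its steps, and so much a next step of the class has to allow for; less far the more downhill that next step is.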